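At the reactant end of the path, before any bond has started to change, there are two separate molecules, and every reacting atom still carries the bonds drawn for it. The whole step, with labels on the reacting atoms, is `[CH:7]#[N+:8][NH-:5].C[C:6](C)=[CH:1]C#N>>C[C:6]1(C)[NH:5][N:8]=[CH:7][C@H:1]1C#N`.

The step drawn here, read from left to right, is a 1,3-dipolar cycloaddition of a nitrile imine to an alkene.

What does the nitrile imine bring? It is `[CH:7]#[N+:8][NH-:5]`, a chain of three heavy atoms. C7 is a terminal carbon with one hydrogen, joined by a triple bond to N8. N8 sits in the middle of the chain, has the positive formal charge and bears no hydrogen. N5 is the other end of the chain, with the negative formal charge and one hydrogen. Each end of this molecule thus bears one hydrogen and nothing else.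

What does the alkene bring? It is `C[C:6](C)=[CH:1]C#N`. Its double bond joins C1 and C6. C6 bears two methyl groups and no hydrogen. C1 bears one hydrogen and the cyano group. The two ends of this double bond are therefore different, and the labels say which end meets which end of the chain.

Which atoms meet? The new bond C7-C1 forms between the terminal carbon of the nitrile imine and the alkene carbon with the cyano group. The new bond N5-C6 forms in the same step, between the nitrogen with the negative formal charge and the alkene carbon with the two methyl groups.

What becomes of the bonds already there? C1-C6 drops to a single bond. C7-N8 is drawn as a triple bond in the nitrile imine and as a double bond in the product. N8-N5 is drawn as a single bond on both sides.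

What stands at the far end of the path? The product is `C[C:6]1(C)[NH:5][N:8]=[CH:7][C@H:1]1C#N`, a five-membered ring of C6, N5, N8, C7 and C1, with both formal charges gone. C6 keeps its two methyl groups, N5 and C7 keep their hydrogens, and C1 keeps its hydrogen and the cyano group and is drawn as a stereocentre.

What lies between these two ends? At the saddle point, the reacting atoms C7, N8, N5, C6 and C1 form a ring of five atoms.

Energies are electronic, at B3LYP-D3(BJ)/def2-SVP in the gas phase, counted from the complex of the two partners; how far a bond has come means the share made of its change in Wiberg bond order between the path's two ends. The step has a barrier of 14.4 kcal/mol and a reaction energy of -47.7 kcal/mol. The saddle point has C7-C1 at 2.35 Å (bond order 0.24) and N5-C6 at 2.28 Å (bond order 0.26). There the two forming bonds have come 26% of their way on the mean; in its class, 273 steps computed alike, the median is 23% and eight of ten lie between 19% and 26%: this step lies at the upper edge of that span, within a point of its end. Of these steps the half with a reaction energy of -56.0 kcal/mol or under has its saddle points at a median of 22%, the other half at 25%: in this class the bonds have come less far at the saddle points of the more downhill steps; this step is of the less downhill half. Beside two other classes computed alike, from the most downhill on, each with its median reaction energy and the median of how far the bonds have come at its saddle points: this step's own class, 273 steps: -56.0 kcal/mol, 23%; 32 steps of the kind a cycloreversion of a primary ozonide to a carbonyl oxide and a carbonyl compound: -10.1 kcal/mol, 54%; 284 steps of the kind a four-electron ring opening of a 1-azetine: -6.2 kcal/mol, 46%. Within 4 points of the median of this step's class: there lie eight of ten or more of its steps, and so much a next step of the class has to allow for; less far the more downhill that next step is.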